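Which bonds have to be made and broken in `c1(cccc(c1-c1[c:9]([Cl:1])nc(n1-c1ccc(Cl)cc1)CC)F)F.c1ccc[n-:7]1>>c1c(ccc(c1)-n1c(CC)n[c:9](c1-c1c(cccc1F)F)-[n:7]1cccc1)Cl.[Cl-:1]`? C9-N7 is the new bond, and C9-Cl1 breaks.

C9 is a carbon of the substrate's ring, and it bears the chlorine Cl1. Its neighbours in that ring are a nitrogen and the carbon that carries the difluorophenyl group. N7 is the ring nitrogen of the pyrrolide, and it holds the formal negative charge. In the products that charge stands on the chloride, the pyrrole ring is bonded to C9 through N7, and the other groups of the substrate are as they were. The step is an attack of an anion on a halogen-bearing aromatic carbon.

How high is the barrier of this step? Does the figure stay the same when the kind of energy changes? And does it stay the same when the count begins somewhere else?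

One convention comes first: barriers count from the separate molecules, in gas-phase electronic energy, if nothing else is said. A neural network potential named OrbMol v2 supplied the geometries and energies. On that footing the step has an 8.5 kcal/mol barrier, in electronic energy, above the separate molecules. One initial conformer lies behind the barrier.

Electronic energy is the bare kind, and the next kind on hand is free energy. The treatment of low modes after Grimme gives each vibration an entropy between that of a harmonic oscillator and that of a free rotor, closer to the rotor the softer the vibration, while zero-point energy and enthalpy stay harmonic. With that treatment this step has a 22.2 kcal/mol barrier, in free energy (Grimme's treatment of low modes, at 298 K and 1 atm), above the separated molecules. Put as a shift, free energy instead of electronic energy raises the barrier counted from the isolated molecules by 13.7 kcal/mol.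

So far the two partners have been taken apart. What happens to the count when they are taken as one bound pair, a minimum of its own? Counting from the partners' complex instead of the separated molecules puts 21.5 kcal/mol on the electronic barrier. The step then has a 30.0 kcal/mol barrier, in electronic energy, above the partners' complex. In free energy the same saddle point has a 30.5 kcal/mol barrier, in free energy, above the complex of both partners.

And where does the step lead? The step has a reaction energy of -37.1 kcal/mol, in electronic energy, from the first minimum to the last, with the products still together as one complex (a count from the complex of the reactants, not from the separated molecules). The potential aims to copy ωB97M-V/def2-TZVPD. To match DFT on like steps, the energy of the saddle point was lowered by three tenths of a kcal/mol.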